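As drawn, the structures read `C(/C(O[C@H]([C@@H]1C(C(=O)O[C@H]1/C=C(/C=O)C)=C)C[C:2](C(=O)C)=[CH2:8])=O)(C)=C/C.C[C:5](C)C>>[C@@H]1([C@H]([C@@H](OC(=O)/C(C)=C\C)C[C:2]([CH2:8][C:5](C)(C)C)C(C)=O)C(C(O1)=O)=C)/C=C(/C=O)C`. The alkene carbon C2 carries an acetyl group and a methylene link to the carbon that bears the ester oxygen, while C8 is a terminal methylene group with two hydrogens. C5 is the radical carbon of the tert-butyl radical and carries three methyl groups. The substrate also holds a five-membered lactone ring with an exocyclic methylene group, and an aldehyde group; none of these atoms carries a label in the reaction. The step is an attack of a carbon radical at the methylene carbon of an alkene that bears a carbonyl group. One new bond, C8-C5, forms, and C8-C2 turns into a single bond. In the product the radical centre is C2, which sits next to the carbonyl carbon of the acetyl group. How far apart are C8 and C5 in the transition state, and what length does C8-C2 have there? The new bond shows C8-C5 of length 2.42 Å at the saddle point and a C8-C5 distance of 1.55 Å at the product end. Across the three structures, the alkene bond shows a C8-C2 length of 1.33 Å at the path's start, a C8-C2 distance of 1.35 Å at the saddle point and a C8-C2 distance of 1.49 Å at the end of the path. How high is the barrier, and where does the step finish? For the energies, barriers start from the two partners' complex, as gas-phase electronic energy. Both energies and geometries rest on OrbMol v2, a neural network potential. The addition of the tert-butyl radical has a 1.2 kcal/mol barrier. For the whole step, the calculation yields a reaction energy of -31.9 kcal/mol, from the first minimum to the last. The start is one located arrangement of the partners, in one conformer, which need not be the lowest. The potential approximates ωB97M-V in def2-TZVPD.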